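`Fc1c(F)c(F)c(C(c2c(F)c(F)c(F)c(F)c2F)[S@@H+:2][SiH2-:8])c(F)c1F>>Fc1c(F)c(F)c(C(c2c(F)c(F)c(F)c(F)c2F)[S:2][SiH3:8])c(F)c1F`

`CCC(CC)[S@@H+:2][SiH2-:8]>>CCC(CC)[S:2][SiH3:8]`

The two reactions drawn here belong to one class: read from left to right, each is a shift of a hydrogen from sulfur to silicon in the Lewis adduct of a silylene with a single thiol molecule, the second half of the insertion into the S-H bond, computed in the gas phase.

The single change between the two structures lies on the carbon bonded to sulfur: the pentafluorophenyl member carries two pentafluorophenyl rings there, and the ethyl member carries two ethyl groups. Each of these rings is a six-membered carbon ring with five fluorine atoms, and its sixth ring carbon forms the link to the central carbon. Each ethyl group is a two-carbon chain joined through its methylene end. In both members the central carbon bears one hydrogen as its fourth substituent. Each reactant is an adduct held by the S2-Si8 bond. S2 has three bonds, to the central carbon, to H2 and to Si8, and carries a formal positive charge. Si8 has the bond to S2 and two hydrogens, and carries a formal negative charge. The same two bonds change in both reactions: Si8-H2 forms and S2-H2 breaks. The central carbon is therefore a direct neighbour of S2, an atom whose bond to H2 breaks, and the varied groups stand one atom further off from S2, on that carbon. Each product is a neutral silyl sulfide, with S2 bonded to the central carbon and to Si8, and with three hydrogens on Si8, H2 among them.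

Both members' barriers are counted from the reactant at its lowest located minimum; the geometries come from B3LYP-D3(BJ)/def2-SVP for both levels; no lower barrier is named where the two lie within 1.0 kcal/mol; all barriers here are electronic energies in the gas phase. The pentafluorophenyl member's barrier stands at 17.7 kcal/mol and the ethyl member's at 19.0 kcal/mol at M06-2X/def2-TZVP; the gap is 1.3 kcal/mol, and the lower barrier is the pentafluorophenyl member's. At ωB97M-V/def2-TZVP the barrier is 18.3 kcal/mol for the pentafluorophenyl member and 20.0 kcal/mol for the ethyl member; the gap is 1.7 kcal/mol, and the lower barrier is the pentafluorophenyl member's. The change from M06-2X/def2-TZVP to ωB97M-V/def2-TZVP moves the pentafluorophenyl member's barrier by +0.6 kcal/mol and the ethyl member's by +1.0 kcal/mol; taken as the ethyl member's barrier less the pentafluorophenyl member's, the gap is +1.3 kcal/mol at M06-2X/def2-TZVP and +1.7 kcal/mol at ωB97M-V/def2-TZVP, a move of 0.4 kcal/mol. Among 123 counted pairs that 117 reactions of the class form, the same change of level moves a barrier by 1.1 kcal/mol in the median and a pair's gap by 0.1 kcal/mol, sizes without sign; eight of ten gaps move by 0.3 kcal/mol or less; where the gap is called at M06-2X/def2-TZVP, in 61 pairs, the order holds at ωB97M-V/def2-TZVP in 57, turns in none and is too close to call in 4; the class's count takes in this pair too. Turning to a further pair of the class, what the gap is at M06-2X/def2-TZVP serves as the estimate at ωB97M-V/def2-TZVP, and eight of ten stay within 0.3 kcal/mol of that; the barriers themselves move at least twice as far: 1.1 kcal/mol in the median against 0.1 kcal/mol; none of these numbers says how accurate either level is. This pair's own move of the gap, 0.4 kcal/mol, lies beyond the 0.3 kcal/mol that covers eight cases of ten; the order of the two holds, with the pentafluorophenyl member the lower at M06-2X/def2-TZVP as at ωB97M-V/def2-TZVP.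

How often such an estimate holds was counted on some computed cases of the class; for further cases it may hold less often.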